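Two bonds have to be made in `C1CC1/[CH:8]=[CH:1]/[CH:3]=[CH2:2].O=C[C:6](F)=[CH2:4]>>O=C[C@@:6]1(F)[CH2:2][CH:3]=[CH:1][C@@H:8](C2CC2)[CH2:4]1`: C2-C6 and C8-C4. No bond breaks outright; C2-C3, C1-C8 and C6-C4 each drop to a single bond, and C3-C1 rises to a double bond. The step drawn here, read from left to right, is a Diels-Alder reaction. C8 carries the cyclopropyl group, C6 carries a fluorine atom and the formyl group, and C2 and C4 are methylene ends. In the product, C2, C3, C1, C8, C4 and C6 make up a six-membered ring.

The saddle point studied here is endo, with the formyl group s-cis to the reacting double bond beside it, and at this saddle point the reacting atoms form a ring of six atoms. The saddle point and the minima on both sides were optimised at B3LYP-D3(BJ)/def2-SVP in the gas phase; each other level named below is a single point on those geometries. How high does this saddle point stand, and how far does that number differ from level to level? Here the level is B3LYP-D3(BJ)/def2-SVP in the gas phase, energies are told in electronic energy and a barrier is measured from the separated molecules, save where something else is named.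

With the basis set exchanged, going from B3LYP-D3(BJ)/def2-SVP to B3LYP-D3(BJ)/6-31G(d)//B3LYP-D3(BJ)/def2-SVP, in electronic energy in the gas phase, moves the barrier, counted from the separated molecules, by 0.4 kcal/mol: the two values count as about the same. The next level keeps that basis set, and going from B3LYP-D3(BJ)/def2-SVP to B3LYP/6-31G(d)//B3LYP-D3(BJ)/def2-SVP, in electronic energy in the gas phase, raises the barrier, counted from the separated molecules, by 9.6 kcal/mol.

Now the barriers themselves, in the same order. The saddle point carries a 10.5 kcal/mol barrier at B3LYP-D3(BJ)/def2-SVP in the gas phase, in electronic energy, above the separated molecules. The same structures then carry a 10.1 kcal/mol barrier at B3LYP-D3(BJ)/6-31G(d)//B3LYP-D3(BJ)/def2-SVP in the gas phase, in electronic energy, above the separated molecules. Last in the row comes a 20.1 kcal/mol barrier at B3LYP/6-31G(d)//B3LYP-D3(BJ)/def2-SVP in the gas phase, in electronic energy, above the separated molecules.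

The two ends of the step remain to be compared, again in that order of levels. The step as drawn comes out with a -44.1 kcal/mol reaction energy at B3LYP-D3(BJ)/def2-SVP in the gas phase, in electronic energy, between the separate, relaxed molecules of the two sides. The next entry is a -44.0 kcal/mol reaction energy at B3LYP-D3(BJ)/6-31G(d)//B3LYP-D3(BJ)/def2-SVP in the gas phase, in electronic energy, between the separate, relaxed molecules of the two sides. The row closes with a -35.5 kcal/mol reaction energy at B3LYP/6-31G(d)//B3LYP-D3(BJ)/def2-SVP in the gas phase, in electronic energy, between the separate, relaxed molecules of the two sides.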